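`C[C:1](=[O:4])/[CH:6]=[CH:9]\[O:8][SiH2:3]c1ccco1`

O4-Si3 forms in the step `C[C:1](=[O:4])/[CH:6]=[CH:9]\[O:8][SiH2:3]c1ccco1>>C/[C:1]([O:4][SiH2:3]c1ccco1)=[CH:6]/[CH:9]=[O:8]`. O8-Si3 breaks in the same step. The step drawn here, read from left to right, is a 1,5-shift of a silyl group between the two oxygens of a silyl enol ether of a 1,3-dicarbonyl compound. The reactant holds a chain of five labelled atoms, O4, C1, C6, C9 and O8, with an oxygen at each end. O4 is a carbonyl oxygen, double-bonded to C1. C1 carries a methyl group and is singly bonded to C6, and this end of the chain is a methyl ketone. C6 and C9 each bear one hydrogen and are joined by a double bond, with C1 and O8 cis across it. O8 is singly bonded to C9 and to Si3, and it is the enol ether oxygen of the reactant. Si3 carries four substituents: O8, two hydrogens and a furan ring, attached through the ring carbon next to the furan oxygen. The atoms of that ring bear no labels, and the ring is drawn alike on both sides of the reaction. The same goes for the methyl group on C1. Beyond the two bonds at silicon, four bonds of the chain change. C1-C6 rises to a double bond, and C9-O8 rises to a double bond. O4-C1 drops to a single bond, and C6-C9 drops to a single bond. The product is an isomer of the reactant. In it O4 is the enol ether oxygen, linking C1 and Si3, with O4 and C9 cis across the new C1-C6 double bond. C9 and O8 now form an aldehyde group, and Si3 bears O4, its two hydrogens and the furan ring. Both barriers are electronic energies in the gas phase, counted from the reactant at its lowest located minimum, on geometries from B3LYP-D3(BJ)/def2-SVP. At B3LYP-D3(BJ)/def2-SVP this step's barrier is 5.6 kcal/mol, at B3LYP-D3(BJ)/def2-TZVP 5.5 kcal/mol: a move by -0.1 kcal/mol. In its class, 96 steps computed alike, the same change comes to +0.7 kcal/mol in the median and to between +0.2 kcal/mol and +1.4 kcal/mol in eight of ten: this step lies under the lower end of that span. Add the class's median to a barrier at B3LYP-D3(BJ)/def2-SVP: in eight of ten or more of these steps the sum lay within 0.7 kcal/mol of the barrier at B3LYP-D3(BJ)/def2-TZVP; on a next step of the class allow for as much. On this step itself 5.6 kcal/mol with the median added gives 6.3 kcal/mol, 0.8 kcal/mol from the 5.5 kcal/mol at B3LYP-D3(BJ)/def2-TZVP: outside that allowance; with nothing added the two barriers lie 0.1 kcal/mol apart; this step is itself among the 96 steps counted.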